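`C=C/C=C/[c:5]1o[cH:4][cH:3][cH:9]1.NC(=O)[CH:8]=[CH2:6]`

Six reacting atoms make the ring in which the bonds change: C5, C9, C3 and C4 of the oxygen heterocycle, plus C8 and C6 of the amide's carbon-carbon double bond. The step as drawn: `C=C/C=C/[c:5]1o[cH:4][cH:3][cH:9]1.NC(=O)[CH:8]=[CH2:6]>>C=C/C=C/[C@@:5]12O[C@@H:4]([CH:3]=[CH:9]1)[C@@H:8](C(N)=O)[CH2:6]2`. As drawn, from left to right, this step is a Diels-Alder reaction. C5-C6 forms and C4-C8 forms. C9-C3 rises to a double bond, while C5-C9, C3-C4 and C6-C8 each drop to a single bond. The dienyl chain stays on C5 and the carbamoyl group stays on C8. The transition state is endo, with carbamoyl as the reference group, and s-cis at the carbonyl on C8.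

Reminder to self: one saddle point, several correct numbers for "the barrier". So how high is this step, and high in which sense? Which kind of energy, and which level?

Baseline first: here the level is ωB97M-V/def2-TZVP//B3LYP-D3(BJ)/def2-SVP in the gas phase, energies are told in electronic energy and a barrier is measured from the separated molecules, save where something else is named. On that footing the step has a barrier of 19.4 kcal/mol at ωB97M-V/def2-TZVP//B3LYP-D3(BJ)/def2-SVP in the gas phase, in electronic energy, above the separated molecules.

Now the kinds of energy, one at a time. With zero-point energy included, the step stands at a barrier of 20.7 kcal/mol at ωB97M-V/def2-TZVP//B3LYP-D3(BJ)/def2-SVP in the gas phase, in electronic energy with zero-point energy, above the separated molecules. The enthalpy of activation is the enthalpy of the transition state minus that of the separated reactants, which is the heat taken up at constant pressure on reaching the saddle point. Here the calculation has a barrier of 20.0 kcal/mol at ωB97M-V/def2-TZVP//B3LYP-D3(BJ)/def2-SVP in the gas phase, in enthalpy, above the separated molecules. For the shift on its own, going from electronic energy to enthalpy at B3LYP-D3(BJ)/def2-SVP in the gas phase moves the barrier, counted from the separated molecules, by 0.6 kcal/mol: the two values count as about the same.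

The harmonic treatment lands on a barrier of 34.0 kcal/mol at ωB97M-V/def2-TZVP//B3LYP-D3(BJ)/def2-SVP in the gas phase, in free energy (harmonic, 1 atm), above the separated molecules. As a shift, going from electronic energy to free energy (harmonic, 1 atm) at B3LYP-D3(BJ)/def2-SVP in the gas phase raises the barrier, counted from the separated molecules, by 14.6 kcal/mol. Treating the low modes after Grimme gives a barrier of 34.7 kcal/mol at ωB97M-V/def2-TZVP//B3LYP-D3(BJ)/def2-SVP in the gas phase, in free energy (low modes after Grimme, 1 atm), above the separated molecules. Then the standard state: the harmonic figure becomes a barrier of 32.1 kcal/mol at ωB97M-V/def2-TZVP//B3LYP-D3(BJ)/def2-SVP in the gas phase, in free energy (harmonic, 1 M), above the separated molecules. The Grimme figure becomes a barrier of 32.8 kcal/mol at ωB97M-V/def2-TZVP//B3LYP-D3(BJ)/def2-SVP in the gas phase, in free energy (low modes after Grimme, 1 M), above the separated molecules.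

What do other levels give on the same structures? With the saddle point and the minima on both sides kept as optimised at B3LYP-D3(BJ)/def2-SVP, the barrier in electronic energy above the separated molecules in the gas phase comes to 18.7 kcal/mol at B3LYP-D3(BJ)/def2-SVP, 16.9 kcal/mol at PBE0-D3(BJ)/def2-TZVP, 18.7 kcal/mol at ωB97X-D/def2-SVP and 19.4 kcal/mol at ωB97M-V/def2-TZVP. Taking the shifts one at a time, in electronic energy in the gas phase, the change from B3LYP-D3(BJ)/def2-SVP to PBE0-D3(BJ)/def2-TZVP//B3LYP-D3(BJ)/def2-SVP lowers the barrier, counted from the separated molecules, by 1.8 kcal/mol. Likewise, in electronic energy in the gas phase, the change from B3LYP-D3(BJ)/def2-SVP to ωB97X-D/def2-SVP//B3LYP-D3(BJ)/def2-SVP moves the barrier, counted from the separated molecules, by 0.0 kcal/mol: the two values count as about the same.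

Where does the step lead? The path shows a reaction energy of 3.2 kcal/mol at B3LYP-D3(BJ)/def2-SVP in the gas phase, in electronic energy, between the minima at the two ends of the path. It also shows a reaction energy of -5.6 kcal/mol at ωB97M-V/def2-TZVP//B3LYP-D3(BJ)/def2-SVP in the gas phase, in electronic energy, between the minima at the two ends of the path.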